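What can be read off the drawing before any energy is known? In the diene `CO/[CH:2]=[CH:3]/[CH:1]=[CH2:5]`, C2 carries a methoxy group and C5 is a bare methylene end. In the dienophile `O=C/[CH:4]=[CH:8]/Cl`, C4 carries the aldehyde group and C8 carries chlorine. C5-C8 forms and C2-C4 forms, giving the six-membered ring of `CO[C@@H]1C=CC[C@H](Cl)[C@H]1C=O`. The reacting atoms make a ring of six at the saddle point, which is the exo one, with the aldehyde's carbonyl group s-cis to the C4-C8 double bond.

How high should the climb be? The forecaster reasoned that the methoxy group pushes up the diene's filled frontier orbital and that the aldehyde pulls down the dienophile's empty one. With that pairing it expected a low climb. The forecaster argued that trading two pi bonds for two sigma bonds should release much energy, and it thought that the substituents and the enal's lost conjugation would take a bit of that back.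

A number means nothing until its convention is fixed: energies are given in electronic energy at ωB97M-V/def2-TZVP//B3LYP-D3(BJ)/def2-SVP in the gas phase, unless something else is named, and a barrier is counted from the separated molecules. The saddle point then has a barrier in electronic energy above the separated molecules at ωB97M-V/def2-TZVP//B3LYP-D3(BJ)/def2-SVP in the gas phase that comes to 16.6 kcal/mol. On the climb, the blind forecast of 12.0 kcal/mol for the barrier in electronic energy above the separated molecules at ωB97M-V/def2-TZVP//B3LYP-D3(BJ)/def2-SVP in the gas phase came out 4.6 kcal/mol too low. What about the far side of the hill? The blind forecast of -36.0 kcal/mol for the reaction energy in electronic energy between the separate, relaxed molecules of the two sides at ωB97M-V/def2-TZVP//B3LYP-D3(BJ)/def2-SVP in the gas phase came out 5.3 kcal/mol too high.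

Which kind of energy is meant? As a start, going from electronic energy to electronic energy with zero-point energy at B3LYP-D3(BJ)/def2-SVP in the gas phase raises the barrier, counted from the separated molecules, by 1.8 kcal/mol. The enthalpy of activation is the difference in heat content between saddle point and starting molecules, thermal terms included. For this step the calculation gives a barrier in enthalpy above the separated molecules at ωB97M-V/def2-TZVP//B3LYP-D3(BJ)/def2-SVP in the gas phase that comes to 17.7 kcal/mol. Next comes a barrier in free energy (harmonic, 1 atm) above the separated molecules at ωB97M-V/def2-TZVP//B3LYP-D3(BJ)/def2-SVP in the gas phase that comes to 31.6 kcal/mol. How are the softest vibrations handled? Treating them otherwise leaves a barrier in free energy (low modes after Grimme, 1 atm) above the separated molecules at ωB97M-V/def2-TZVP//B3LYP-D3(BJ)/def2-SVP in the gas phase that comes to 32.2 kcal/mol. Which standard state? The other choice yields a barrier in free energy (low modes after Grimme, 1 M) above the separated molecules at ωB97M-V/def2-TZVP//B3LYP-D3(BJ)/def2-SVP in the gas phase that comes to 30.3 kcal/mol.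

What does the functional do to the same geometries? Side by side, keeping the structures of the saddle point and of the minima on both sides as B3LYP-D3(BJ)/def2-SVP gave them, the barrier in electronic energy above the separated molecules in the gas phase is 9.2 kcal/mol at B3LYP-D3(BJ)/def2-SVP, 13.3 kcal/mol at M06-2X/6-311+G(d,p), 11.0 kcal/mol at PBE0-D3(BJ)/def2-TZVP, 13.1 kcal/mol at ωB97X-D/def2-SVP and 16.6 kcal/mol at ωB97M-V/def2-TZVP. Does a surrounding medium matter? For the polar case, going from the gas phase to the SMD (solvation model based on density) continuum model of acetonitrile at B3LYP-D3(BJ)/def2-SVP, in electronic energy, moves the barrier, counted from the separated molecules, by 0.1 kcal/mol, which counts as about the same. For the other solvent, going from the gas phase to the SMD (solvation model based on density) continuum model of toluene at B3LYP-D3(BJ)/def2-SVP, in electronic energy, moves the barrier, counted from the separated molecules, by 0.0 kcal/mol, which counts as about the same.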